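`CC(=O)[C:10]1=[CH:8][CH2:6][CH2:13][CH:4]=[C:11]1C.[CH2:7]=[CH2:5]`

Two bonds have to be made, H6-C7 and H13-C5, and two have to be broken, H6-C6 and C13-H13, in `CC(=O)[C:10]1=[CH:8][CH2:6][CH2:13][CH:4]=[C:11]1C.[CH2:7]=[CH2:5]>>CC(=O)[c:10]1[cH:8][cH:6][cH:13][cH:4][c:11]1C.[CH3:7][CH3:5]`. The step drawn here, read from left to right, is a transfer of two hydrogens from a dihydroarene to an alkene, drawn as one step. Take nothing in that drawing on trust, and read it atom by atom.

The ring of `CC(=O)[C:10]1=[CH:8][CH2:6][CH2:13][CH:4]=[C:11]1C` has six carbons. C6 and C13 are neighbours in that ring, and each gives up one hydrogen: C6 loses H6, C13 loses H13. Count the hydrogens: C6 and C13 each carry two in `CC(=O)[C:10]1=[CH:8][CH2:6][CH2:13][CH:4]=[C:11]1C` and one in `CC(=O)[c:10]1[cH:8][cH:6][cH:13][cH:4][c:11]1C`. C10-C8 and C4-C11 are double as drawn, and C6-C13 is single. The acetyl group stands on C10 and the methyl group on C11. Neither group gains or loses an atom in the drawing. The two hydrogens land on the carbons of `[CH2:7]=[CH2:5]`: the former H6 on C7, the former H13 on C5. C7 and C5 each carry two hydrogens in `[CH2:7]=[CH2:5]` and three in `[CH3:7][CH3:5]`, and C7-C5 drops to a single bond. What the atoms do along the way is open, and the drawing alone cannot say.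

What follows is electronic energy at B3LYP-D3(BJ)/def2-SVP in the gas phase, with each barrier counted from the complex of the two partners, wherever nothing else is named. The bond orders are of Wiberg's kind, in the IAO basis.

How long are H6-C7 and H13-C5 on the climb, and what is left of H6-C6 and C13-H13? At 27% of the stretch of the path in which the bonds change, the electronic energy at B3LYP-D3(BJ)/def2-SVP in the gas phase is 17.8 kcal/mol above the complex of the two partners, with H6-C7 at 1.76 Å (bond order 0.10), H13-C5 at 1.78 Å (0.09), H6-C6 at 1.12 Å (0.82), C13-H13 at 1.11 Å (0.83).

Where does the transition state lie? The transition state is reached at 51% of the stretch of the path in which the bonds change. Judged by how far the bond changes have come, the transition state is early.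

How high is it? The calculation finds a 27.1 kcal/mol barrier above the complex of the two partners, in electronic energy at B3LYP-D3(BJ)/def2-SVP in the gas phase. A second method gives a 37.5 kcal/mol barrier above the complex of the two partners, in electronic energy at ωB97M-V/def2-TZVP//B3LYP-D3(BJ)/def2-SVP in the gas phase.

Is one new bond out in front at that saddle point, H6-C7 or H13-C5? At the transition state, H6-C7 and H13-C5 are about equally far along. And of the two bonds that must break? At the transition state, H6-C6 and C13-H13 are about equally far along.

Does H6-C7 run ahead of H13-C5 anywhere along the path? Along the path H6-C7 and H13-C5 change together. And H6-C6 against C13-H13? Along the path H6-C6 and C13-H13 change together. The path runs in one stage.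

Now C6 and C13: how much of their bonds to H6 and H13 remains once the peak is behind? At 76% of the stretch of the path in which the bonds change, the electronic energy at B3LYP-D3(BJ)/def2-SVP in the gas phase is 4.3 kcal/mol below the complex of the two partners, with H6-C7 at 1.10 Å (bond order 0.85), H13-C5 at 1.11 Å (0.84), H6-C6 at 1.70 Å (0.11), C13-H13 at 1.68 Å (0.12). From the point at 76% of that stretch the energy has 39.0 kcal/mol yet to fall to the minimum at the product end of the path. The calculation arrives at a reaction energy that comes to -43.3 kcal/mol between the minima at the two ends of the path, in electronic energy at B3LYP-D3(BJ)/def2-SVP in the gas phase.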